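On the board we have `N#Cc1cccc([C@@H:5]2[CH:3]=[CH:8][CH2:7][O:4][S@@:1]2=O)c1>>N#Cc1cccc(/[CH:5]=[CH:3]/[CH:8]=[CH2:7])c1.O=[S:1]=[O:4]`, and we start with what sits on the reacting atoms. C5 carries the aryl ring, with the cyano group meta to it, and C5 is bonded to S1. S1 bears the exocyclic oxygen and the ring oxygen O4. O4 links S1 to the methylene carbon C7. The double bond C3-C8 lies between C5 and C7, and the ring has six atoms. Across the arrow, C5-S1 and C7-O4 break; C3-C8 drops to a single bond; C5-C3, C8-C7 and O4-S1 rise to a double bond.

As drawn, from left to right, this step is a retro-hetero-Diels-Alder loss of sulfur dioxide from a sultine to a diene.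

What should the climb cost us? The forecaster reasoned that C5-S1 was weak and long. It expected character building at the benzylic C5 to spread into the aryl ring. The meta cyano group should only mildly perturb that. The forecaster judged C7-O4 to be stronger, but it expected the sulfur to gain as it became doubly bonded to both oxygens. The forecaster concluded that the barrier should stay accessible. For the overall energy, the forecaster reasoned that the ring would trade sigma bonds for pi bonds. It expected a very stable sulfur dioxide and a diene conjugated with the aryl ring to make the fragmentation downhill.

Now we bring in the calculation. The level is ωB97M-V/def2-TZVP//B3LYP-D3(BJ)/def2-SVP in the gas phase and the energies are given in electronic energy, unless something else is named; a barrier is counted from the reactant at its lowest located minimum. At the transition state the reacting atoms form a ring of six atoms, and its shape is endo. The calculation finds a 24.0 kcal/mol barrier in electronic energy above the reactant at its lowest located minimum at ωB97M-V/def2-TZVP//B3LYP-D3(BJ)/def2-SVP in the gas phase. The blind forecast of 27.0 kcal/mol for the barrier in electronic energy above the reactant at its lowest located minimum at ωB97M-V/def2-TZVP//B3LYP-D3(BJ)/def2-SVP in the gas phase came out 3.0 kcal/mol too high.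

Let us go across the levels for this one saddle point. Keeping the structures of the saddle point and of the minima on both sides as B3LYP-D3(BJ)/def2-SVP gave them, the barrier in electronic energy above the reactant at its lowest located minimum in the gas phase is 18.5 kcal/mol at B3LYP-D3(BJ)/def2-SVP, 17.4 kcal/mol at B3LYP/6-31G(d), 24.0 kcal/mol at PBE0-D3(BJ)/def2-SVP, 24.0 kcal/mol at ωB97X-D/6-311+G(d,p) and 24.0 kcal/mol at ωB97M-V/def2-TZVP. We write the shifts beside those entries. Set against B3LYP-D3(BJ)/def2-SVP, B3LYP/6-31G(d)//B3LYP-D3(BJ)/def2-SVP lowers the barrier, counted from the reactant at its lowest located minimum, by 1.1 kcal/mol, both in electronic energy in the gas phase. On the same footing, set against B3LYP-D3(BJ)/def2-SVP, PBE0-D3(BJ)/def2-SVP//B3LYP-D3(BJ)/def2-SVP raises the barrier, counted from the reactant at its lowest located minimum, by 5.5 kcal/mol, both in electronic energy in the gas phase. Likewise, set against B3LYP-D3(BJ)/def2-SVP, ωB97X-D/6-311+G(d,p)//B3LYP-D3(BJ)/def2-SVP raises the barrier, counted from the reactant at its lowest located minimum, by 5.5 kcal/mol, both in electronic energy in the gas phase.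

Where does the step lead? We find a 4.1 kcal/mol reaction energy in electronic energy between the minima at the two ends of the path at ωB97M-V/def2-TZVP//B3LYP-D3(BJ)/def2-SVP in the gas phase. We also have a 6.4 kcal/mol reaction energy in electronic energy between the minima at the two ends of the path at B3LYP-D3(BJ)/def2-SVP in the gas phase. We then write a 6.3 kcal/mol reaction energy in electronic energy between the separate, relaxed molecules of the two sides at ωB97M-V/def2-TZVP//B3LYP-D3(BJ)/def2-SVP in the gas phase. The blind forecast of -3.0 kcal/mol for the reaction energy in electronic energy between the separate, relaxed molecules of the two sides at ωB97M-V/def2-TZVP//B3LYP-D3(BJ)/def2-SVP in the gas phase came out 9.3 kcal/mol too low.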